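`Cl/[CH:5]=[CH:4]/[CH:2]=[O:8].CO[CH:9]=[CH2:6]`

The bonds to be made are C5-C6 and O8-C9, in the step `Cl/[CH:5]=[CH:4]/[CH:2]=[O:8].CO[CH:9]=[CH2:6]>>CO[C@@H:9]1[O:8][CH:2]=[CH:4][C@H:5](Cl)[CH2:6]1`. In the left-hand partner, C5 carries the chlorine and stands at the end of a chain that runs through C4 and C2 to O8. In the other partner, C9 carries the methoxy group and is joined by a double bond to C6. Read as drawn, the step severs no bond outright. C2-O8 drops to a single bond, C5-C4 drops to a single bond, C6-C9 drops to a single bond, and C4-C2 rises to a double bond. The product is a six-membered ring of C9, O8, C2, C4, C5 and C6, with the methoxy group on C9 and the chlorine on C5. The step drawn here, read from left to right, is a hetero-Diels-Alder reaction of a heterodiene with an alkene.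

The saddle point and the minima on both sides were optimised at B3LYP-D3(BJ)/def2-SVP. At the saddle point the reacting atoms form a ring of six atoms, and the shape is endo. Every other level in this discussion is a single point on those geometries. The account concerns this one saddle point, and it ranks none of the levels. Two questions are open. How high is the barrier at each level? And how far does each of the other levels stand from the geometry's own?

For all that comes, unless the sentence names something else, read every energy as electronic energy at B3LYP-D3(BJ)/def2-SVP in the gas phase and every barrier as measured from the separated molecules. The geometry's own level supplies the starting figure, an 11.1 kcal/mol barrier at B3LYP-D3(BJ)/def2-SVP in the gas phase, in electronic energy, above the separated molecules. The hybrid level with the triple-zeta basis set returns a 13.2 kcal/mol barrier at PBE0-D3(BJ)/def2-TZVP//B3LYP-D3(BJ)/def2-SVP in the gas phase, in electronic energy, above the separated molecules. The remaining level, taken as a single point in its turn, returns a 14.7 kcal/mol barrier at ωB97X-D/def2-SVP//B3LYP-D3(BJ)/def2-SVP in the gas phase, in electronic energy, above the separated molecules.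

Now the step as a whole, from the open-chain partners to the ring. The calculation arrives at a -34.4 kcal/mol reaction energy at B3LYP-D3(BJ)/def2-SVP in the gas phase, in electronic energy, between the separate, relaxed molecules of the two sides. The second level gives a -36.3 kcal/mol reaction energy at PBE0-D3(BJ)/def2-TZVP//B3LYP-D3(BJ)/def2-SVP in the gas phase, in electronic energy, between the separate, relaxed molecules of the two sides. The third level gives a -39.1 kcal/mol reaction energy at ωB97X-D/def2-SVP//B3LYP-D3(BJ)/def2-SVP in the gas phase, in electronic energy, between the separate, relaxed molecules of the two sides.

That leaves the distance of each barrier from the geometry's own level, taken in the same order. Going from B3LYP-D3(BJ)/def2-SVP to PBE0-D3(BJ)/def2-TZVP//B3LYP-D3(BJ)/def2-SVP, in electronic energy in the gas phase, raises the barrier, counted from the separated molecules, by 2.1 kcal/mol. For the last level, going from B3LYP-D3(BJ)/def2-SVP to ωB97X-D/def2-SVP//B3LYP-D3(BJ)/def2-SVP, in electronic energy in the gas phase, raises the barrier, counted from the separated molecules, by 3.6 kcal/mol.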